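`C/[N+:3]([CH2-:5])=[CH:2]/c1ccc(F)cc1.OC[C:8]#[CH:4]>>C[N:3]1[CH2:5][CH:4]=[C:8](CO)[C@H:2]1c1ccc(F)cc1`

`C/[N+:3]([CH2-:5])=[CH:2]/c1ccc(F)cc1.Cl[C:8]#[CH:4]>>C[N:3]1[CH2:5][CH:4]=[C:8](Cl)[C@H:2]1c1ccc(F)cc1`

Taken from left to right as drawn, each of the two reactions is a 1,3-dipolar cycloaddition of an azomethine ylide to an alkyne.

Constant across the hydroxymethyl member and the chloro member: the left-hand side holds the same azomethine ylide. In it, N3 carries a methyl group, a single bond to the methylene end C5 and a double bond to C2, and C2 carries a para-fluorophenyl ring. N3 has the formal positive charge, C5 the formal negative one. The second molecule on the left is an alkyne, with C8 triple-bonded to C4 and a hydrogen on C4. The right-hand side is one molecule built on a ring of five atoms: N3, C5, C4, C8 and C2, with no formal charges. Two bonds are new there in both members, C2-C8 and C5-C4. No link between two atoms on the left is gone on the right, but C2-N3 drops to a single bond, and C8-C4 is a double bond on the right where the left has a triple bond.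

The one group that differs stands on C8. In the hydroxymethyl member it is a hydroxymethyl group, bonded to C8 through its carbon, with the oxygen on that carbon. In the chloro member it is a chlorine atom bonded straight to C8. On both sides the group is attached to C8, itself an atom whose bonds change: an alkyne carbon on the left, and on the right a ring carbon double-bonded to C4 and single-bonded to C2.

One definition serves both members: right-hand side less left-hand side, taken between the separate, relaxed molecules of the two sides; reactants and products keep the structures optimised at B3LYP-D3(BJ)/def2-SVP, at whichever level their energy is computed; only the level changes; the reaction energies stay electronic and in the gas phase; lower means further towards the negative; at 1.0 kcal/mol or less apart, two reaction energies are too close to call.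

The reaction energies at B3LYP-D3(BJ)/def2-SVP are -85.6 kcal/mol (the hydroxymethyl member) and -89.8 kcal/mol (the chloro member): a difference of 4.2 kcal/mol, and the chloro member lies lower.

The hydroxymethyl member has a reaction energy of -88.6 kcal/mol at ωB97M-V/def2-TZVP, the chloro member one of -94.0 kcal/mol: a difference of 5.4 kcal/mol, and the chloro member lies lower.

The chloro member's reaction energy less the hydroxymethyl member's equals the energy of an exchange on paper, in which the chloro member's reaction runs forwards and the hydroxymethyl member's backwards.

The step from B3LYP-D3(BJ)/def2-SVP to ωB97M-V/def2-TZVP changes the reaction energy of the hydroxymethyl member by -3.0 kcal/mol and that of the chloro member by -4.2 kcal/mol; with its sign, the difference is -4.2 kcal/mol before and -5.4 kcal/mol after the change, 1.2 kcal/mol apart.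

In this class, where 876 pairs of 582 reactions are counted, a reaction energy shifts by 3.6 kcal/mol in the median, a difference by 0.9 kcal/mol (sizes only); eight in ten differences change by 2.0 kcal/mol at most; a lower member can be named at B3LYP-D3(BJ)/def2-SVP in 763 pairs: at ωB97M-V/def2-TZVP the same member is lower in 737, the other in 1, and the call is too close in 25; the pairs counted for the class include this pair.

Looking ahead to the next pair of this class, carry the difference at B3LYP-D3(BJ)/def2-SVP over unchanged; eight times out of ten the difference at ωB97M-V/def2-TZVP lies within 2.0 kcal/mol of that; of the 763 ranked pairs the ranking survives in 737; single reaction energies are shifted at least twice as much, 3.6 kcal/mol against 0.9 kcal/mol in the median; agreement between the two settings is counted; the accuracy of either level is a separate matter.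

For this pair the rule is off by 1.2 kcal/mol, a miss within the 2.0 kcal/mol that covers eight pairs in ten; the chloro member stays the lower member, at B3LYP-D3(BJ)/def2-SVP and at ωB97M-V/def2-TZVP.

How often such an estimate holds was counted on some computed cases of the class; for further cases it may hold less often.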